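Two bonds have to form and two have to break in `O=[N+]([O-])[c:8]1nc[cH:6][n:3][n:5]1.CC(C)(c1ncco1)[C:2]#[CH:9]>>CC(C)(c1ncco1)[c:2]1[c:8]([N+](=O)[O-])nc[cH:6][cH:9]1.[N:3]#[N:5]`: C8-C2 and C6-C9 form, while C8-N5 and N3-C6 break. The six-membered ring of `O=[N+]([O-])[c:8]1nc[cH:6][n:3][n:5]1` holds three nitrogen atoms and three carbon atoms. C8 carries the nitro group and is bonded to N5, C6 carries a hydrogen and is bonded to N3, and N3 is bonded to N5. The alkyne `[CH:9]#[C:2]C(C)(C)c1ncco1` brings C2 and C9. C2 carries a carbon with two methyl groups and a five-membered ring containing oxygen and nitrogen, and C9 carries a hydrogen. With C2 joined to C8 and C9 joined to C6, a new six-membered ring closes, and the nitro group and the side chain stand on neighbouring carbons, as in `CC(C)(c1ncco1)c1cccnc1[N+](=O)[O-]`. N3 and N5 leave as `N#N`.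

As drawn, from left to right, this step is a Diels-Alder reaction of a triazine or pyridazine with an alkyne in which dinitrogen leaves in the same kinetic step. From the saddle point the path followed at this level leads down to the aromatic ring and dinitrogen and passes the bicyclic adduct's geometry without stopping at a minimum.

The saddle point and the minima on both sides of it were optimised at B3LYP-D3(BJ)/def2-SVP, and each further level is a single point on those geometries. How high is the barrier of this saddle point, and how far does the number differ from level to level? For the numbers, what follows is electronic energy at B3LYP-D3(BJ)/def2-SVP in the gas phase, with each barrier counted from the separated molecules, wherever nothing else is named. Two further levels stand beside the geometry's own, and the shifts come first: going from B3LYP-D3(BJ)/def2-SVP to ωB97X-D/6-311+G(d,p)//B3LYP-D3(BJ)/def2-SVP, in electronic energy in the gas phase, raises the barrier, counted from the separated molecules, by 6.9 kcal/mol. The second single point shares its density functional with the first and carries another basis set; going from B3LYP-D3(BJ)/def2-SVP to ωB97X-D/def2-TZVP//B3LYP-D3(BJ)/def2-SVP, in electronic energy in the gas phase, raises the barrier, counted from the separated molecules, by 9.8 kcal/mol. As for the heights themselves, the barrier in electronic energy above the separated molecules in the gas phase, always with the saddle point and the minima on both sides as optimised at B3LYP-D3(BJ)/def2-SVP, comes to 15.3 kcal/mol at B3LYP-D3(BJ)/def2-SVP, 22.2 kcal/mol at ωB97X-D/6-311+G(d,p) and 25.1 kcal/mol at ωB97X-D/def2-TZVP.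

What separates the two sides of the reaction in energy at these levels? The step as a whole carries a reaction energy of -104.4 kcal/mol at B3LYP-D3(BJ)/def2-SVP in the gas phase, in electronic energy, between the separate, relaxed molecules of the two sides. The first single point returns a reaction energy of -104.4 kcal/mol at ωB97X-D/6-311+G(d,p)//B3LYP-D3(BJ)/def2-SVP in the gas phase, in electronic energy, between the separate, relaxed molecules of the two sides. The second single point returns a reaction energy of -102.9 kcal/mol at ωB97X-D/def2-TZVP//B3LYP-D3(BJ)/def2-SVP in the gas phase, in electronic energy, between the separate, relaxed molecules of the two sides.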